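As drawn, `C[C:6](=[O:9])[SiH:4](C)C` is an acylsilane: the carbonyl carbon C6 bears a methyl group and Si4, and O9 stands on C6 through a double bond. Si4 carries two methyl groups and one hydrogen besides its bond to C6. The whole step is written `C[C:6](=[O:9])[SiH:4](C)C>>C[C:6][O:9][SiH:4](C)C`. The step drawn here, read from left to right, is a 1,2-shift of silicon from carbon to oxygen in an acylsilane. Si4 passes from C6 to the neighbouring O9: the Si4-C6 bond breaks and the Si4-O9 bond forms. The C6-O9 double bond drops to a single bond. In the product, `C[C:6][O:9][SiH:4](C)C`, O9 is the link between C6 and Si4. C6 is a carbene carbon as drawn: it has two neighbours, the methyl carbon and O9, and no hydrogen or formal charge. One level serves throughout, B3LYP-D3(BJ)/def2-SVP, and the energies are electronic; each barrier stands above the reactant at its lowest located minimum; the geometries are those optimised in the gas phase, and a solvent model enters by single-point energies on them. This step has a barrier of 35.6 kcal/mol in the gas phase and one of 36.6 kcal/mol in a conductor-like polarizable continuum model of acetonitrile; that makes a shift of +1.0 kcal/mol. Looking at all 105 counted steps of this class, a median shift of +1.0 kcal/mol is found, and a span of +0.2 kcal/mol to +1.7 kcal/mol for eight of ten; this step is one of the counted; it lies within that span. If a further step of this class is in question, the barrier in the conductor-like model of acetonitrile is estimated as the one in the gas phase plus 1.0 kcal/mol; the margin on that is 0.8 kcal/mol, the span's greatest distance from the median; such a margin leaves the continuum model's own error aside; the margin of this class is larger than half of its median shift (0.8 kcal/mol against 1.0 kcal/mol): in eight of ten counted steps the barrier shifts the same way, by +0.2 kcal/mol at one end and +1.7 kcal/mol at the other. For the step at hand, 35.6 kcal/mol plus 1.0 kcal/mol gives 36.6 kcal/mol, the very value computed in the conductor-like model of acetonitrile, to the tenth; without the 1.0 kcal/mol of the rule the gap is 1.0 kcal/mol.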